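Question: for the reaction `[CH-:1]=[NH2+:2].NOC[CH3:8]>>NOC[CH2:8][CH2:1][NH2:2]`, follow the changing bonds along the path and say where the transition state lies and how high it is.

Answer. Start with what the drawn structures show. In `[CH-:1]=[NH2+:2]` the carbon C1 carries one hydrogen and a formal negative charge, and it is drawn with a double bond to N2, an amino-type nitrogen with two hydrogens and a formal positive charge. In `NOC[CH3:8]` the carbon C8 is the terminal methyl carbon, and H8 is one of its hydrogens. The neighbour of C8 is a methylene group, which is bonded to an oxygen, and this oxygen bears an amino group. In the product `NOC[CH2:8][CH2:1][NH2:2]` the carbon C1 stands between C8 and H8. Three bonds are therefore involved as drawn: C1-H8 forms, C1-C8 forms, C8-H8 breaks. The reacting atoms C1, C8 and H8 make a ring of three atoms at the transition state. In the product N2 is a neutral amino group on C1.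

The open questions are these. How many stages does the path have? Where in the stretch of bond change does the transition state come? Which of the changing bonds has come how far there? How high is the barrier?

Two conventions are needed for the walk along the path: the charges are IAO charges and the bond orders are of Wiberg's kind, in the IAO basis, and unless something else is named, an energy here is an electronic energy at B3LYP-D3(BJ)/def2-SVP in the gas phase, and a barrier is counted from the complex of the two partners.

As to the number of stages, the path has a single stage. Look then at the three atoms near the reactant end, in particular at how close C1 stands to H8 and to C8. The calculation gives that at 25% of the stretch of the path in which the bonds change the electronic energy at B3LYP-D3(BJ)/def2-SVP in the gas phase is 14.4 kcal/mol above the complex of the two partners, with C1-H8 at 1.84 Å (bond order 0.10), C1-C8 at 2.76 Å (0.08), C8-H8 at 1.11 Å (0.86).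

Next, look for the place where each bond passes the midpoint of its change. According to the calculation, C8-H8 reaches half of its change at 56% of the stretch of the path in which the bonds change, C1-H8 reaches half of its change at 57% of that stretch, and C1-C8 reaches half of its change at 62% of that stretch.

Where is the top of the path? The calculation finds that the transition state comes at 62% of that stretch, and judged by how far the bond changes have come, the transition state is late. How do the three bonds stand at that place? There, at the transition state, C1-C8 is less advanced than C1-H8, and at the transition state, C1-C8 is less advanced than C8-H8.

How high is this top? The calculation gives a 31.4 kcal/mol barrier in electronic energy above the complex of the two partners at B3LYP-D3(BJ)/def2-SVP in the gas phase. The calculation also gives a 37.0 kcal/mol barrier in electronic energy above the complex of the two partners at ωB97M-V/def2-TZVP//B3LYP-D3(BJ)/def2-SVP in the gas phase.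

What remains is the product end, where the distance between C1 and C8 is the thing to watch. The calculation gives that at 98% of the stretch of the path in which the bonds change the electronic energy at B3LYP-D3(BJ)/def2-SVP in the gas phase is -10.4 kcal/mol above the complex of the two partners, with C1-H8 at 1.09 Å (bond order 0.96), C1-C8 at 2.09 Å (0.82), C8-H8 at 2.43 Å (0.00).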